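`CCC[n:9]1[n:3][n:4][c:2](C(F)(F)F)[n:7]1`

Question: what becomes of the bonds C2-N4 and N9-N3 in the step `CCC[n:9]1[n:3][n:4][c:2](C(F)(F)F)[n:7]1>>CCC[N-:9][N+:7]#[C:2]C(F)(F)F.[N:3]#[N:4]`, and which molecules stand on each side of it?

As drawn, from left to right, this step is a loss of dinitrogen from a 2-substituted tetrazole to a nitrile imine.

C2-N4 and N9-N3 are the two bonds that break, and both lie in the ring of the reactant. The reactant, `CCC[n:9]1[n:3][n:4][c:2](C(F)(F)F)[n:7]1`, is a tetrazole: a five-membered ring of four nitrogen atoms and one carbon atom. With these two bonds gone, the ring is divided into two pieces, one holding N3 and N4, the other holding N9, N7 and C2. The pair N3 and N4 makes up the neutral product `[N:3]#[N:4]`, dinitrogen, and N3-N4 is drawn there as a triple bond. Neither of these two atoms bears a substituent on either side of the step. The other product, `CCC[N-:9][N+:7]#[C:2]C(F)(F)F`, is the nitrile imine, an open chain of N9, N7 and C2. In it, C2-N7 is drawn as a triple bond, N7 bears a positive formal charge and N9 bears a negative formal charge. The drawing has no new bond between two atoms that were unbonded in the reactant. N9 carries the propyl group, and C2 carries the trifluoromethyl group.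

For both reaction energies the reactant side's energy is taken off the product side's: a difference between the separate, relaxed molecules of the two sides; throughout this class one molecule becomes two; a single level serves throughout, B3LYP-D3(BJ)/def2-SVP in the gas phase, for geometries and harmonic frequencies too. This step has an electronic reaction energy of 26.0 kcal/mol; with zero-point energy it stands at 21.2 kcal/mol: a correction of -4.8 kcal/mol. Zero-point energy is what vibrations hold even at absolute zero; where one molecule splits, some of its vibrations turn into translation and rotation of the two parts, which takes from the product side's zero-point energy. For the 8,144 computed steps of whatever class in which one molecule becomes two, the largest with 24 non-hydrogen atoms, -3.8 kcal/mol is the median correction, and from -5.0 kcal/mol to -2.4 kcal/mol lie four in five; without a class to go by, the estimate is the electronic reaction energy less 3.8 kcal/mol, give or take 1.4 kcal/mol. In this class by itself 274 steps are counted: a median correction of -5.2 kcal/mol, with four in five from -5.4 kcal/mol to -4.8 kcal/mol; this step's own correction lies at the upper end of that range. To estimate the reaction energy with zero-point energy of a further step of this class, take 5.2 kcal/mol off its electronic reaction energy and allow 0.4 kcal/mol (how far that range reaches from its median); the margins told here describe the correction's spread, not the reaction energy's accuracy. The coarser rule, worked on this step, gives 22.2 kcal/mol where the calculation has 21.2 kcal/mol: 1.0 kcal/mol apart, inside the coarser rule's margin of 1.4 kcal/mol. Worked with the class's median, 26.0 kcal/mol less 5.2 kcal/mol comes to 20.8 kcal/mol, 0.4 kcal/mol from the computed 21.2 kcal/mol, inside the class's margin of 0.4 kcal/mol; here the class's rule comes nearer.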